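The groups on the reacting atoms can be read straight off the drawing: `CC[C:4]#[N+:5][CH2-:6].C[C:8](C)=[N:1]C(F)(F)F>>CC[C:4]1=[N:5][CH2:6][N:1](C(F)(F)F)[C:8]1(C)C`. The step drawn here, read from left to right, is a 1,3-dipolar cycloaddition of a nitrile ylide to an imine. The ylide has a reacting stretch of three atoms, C4, N5 and C6. C4 carries an ethyl group and is tied to N5 by a triple bond. The formal plus charge stands on N5, and the formal minus charge on C6, a methylene end with two hydrogens. The imine has its reacting pair in C8 and N1, joined by a double bond. C8 carries two methyl groups and has no hydrogen; N1 carries a trifluoromethyl group. The product side holds a single neutral molecule, with no formal charge on any atom. It contains a five-membered ring of three carbons and two nitrogens. Two bonds form: C4-C8 joins the carbon with the ethyl group to the carbon with the two methyl groups, and C6-N1 joins the methylene end to the nitrogen with the trifluoromethyl group. C8-N1 drops to a single bond. The triple bond between C4 and N5 has become a double bond, the one double bond of the ring. A single level serves throughout, B3LYP-D3(BJ)/def2-SVP in the gas phase, for geometries and harmonic frequencies too; the class is one in which two molecules become one; for both reaction energies the reactant side's energy is taken off the product side's: a difference between the separate, relaxed molecules of the two sides. A correction of +5.8 kcal/mol leads from this step's reaction energy of -65.2 kcal/mol in electronic energy to -59.4 kcal/mol with zero-point energy. The correction is a change in zero-point energy, the energy that every vibration keeps even at absolute zero: one molecule made from two has more vibrations than the two had together. Taking every class together, over 22,029 computed steps in which two molecules become one, none larger than 28 non-hydrogen atoms, +4.5 kcal/mol is the median correction, and from +3.4 kcal/mol to +5.6 kcal/mol lie four in five; so a step of no known class is estimated by its electronic reaction energy plus 4.5 kcal/mol, with 1.1 kcal/mol as the margin. That count is mostly of cycloadditions, though, and a whole class of any kind can lie outside its margin. For the 45 steps counted in this class alone the correction has a median of +5.9 kcal/mol and spans +5.7 kcal/mol to +6.5 kcal/mol in four cases of five; the step told here stands inside that range. The finer rule puts the reaction energy with zero-point energy of a further step of the class at its electronic reaction energy plus 5.9 kcal/mol, margin 0.6 kcal/mol (how far that range reaches from its median); both margins are on the correction between the two kinds of energy, neither on the level's own error. This step by the coarser rule: -60.7 kcal/mol, against -59.4 kcal/mol from the calculation, a gap of 1.3 kcal/mol, outside that rule's margin of 1.1 kcal/mol. The class's rule, worked likewise: -65.2 kcal/mol plus 5.9 kcal/mol gives -59.3 kcal/mol, 0.1 kcal/mol from the computed -59.4 kcal/mol, inside the class's margin of 0.6 kcal/mol; of the two the class's rule lands nearer.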